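Notes to self on the acyl shift in `NC(=O)N1CC1`. What the forecaster could see: the two drawn structures, the bonds that change, the level and the medium. What it could not see: any length, any bond order, any energy of the calculation.

The structures as drawn are `N[C:4](=O)[N:7]1[CH2:6][CH2:9]1>>N[C:4](=O)[CH2:9][N:7]=[CH2:6]`. In the reactant the carbonyl carbon C4 sits on the ring nitrogen N7 of a three-membered ring made of N7, C6 and C9. In the product C4 sits on C9, the ring is gone, and N7 holds a double bond to C6. Between the two pictures C4-C9 forms. C4-N7 breaks. C6-C9 breaks. N7-C6 rises to a double bond. The reacting atoms C4, N7, C6 and C9 make a ring of four atoms at the transition state.

Now the forecast. The forecaster pictured C4 bridged between N7 and C9 while the small ring opens. The forecaster judged this arrangement awkward, and it reasoned that the breaking and the forming bond at C9 would compete for the same carbon. It expected the opening of the ring and the new double bond to make the product the more stable side, and it thought that this should pull the barrier down. Even so, the forecaster held that such a shift would be expensive. For the lengths, the forecaster reasoned that C4 would only be beginning to reach C9, so the new bond should still be long. The old bond to nitrogen was expected to be stretched but not gone. The forecaster argued that the bridged shape should be symmetric between the two sites, and it guessed a central transition state.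

Then the geometry from the calculation. The reactant has C4-N7 at 1.42 Å in the reactant as the data set optimised it and C6-C9 at 1.50 Å. The saddle point shows lengths of 1.72 Å for C4-C9 and 1.63 Å for C6-C9 and 1.97 Å for C4-N7 at the transition state. For reference, the finished new bond is C4-C9 at 1.55 Å in the product as the data set optimised it.

A word on definitions: by bond order is meant the Wiberg bond order in the IAO basis, by charge the IAO charge, at B3LYP-D3(BJ)/def2-SVP on the data set's geometries. On how far each bond has come: C4-C9 has made 67% of its change in bond order at the transition state, C6-C9 has made 28% of its change in bond order, and C4-N7 has made 72% of its change in bond order. The fourth bond shows an N7-C6 bond order of 1.25. As an overall figure, on average the three forming and breaking bonds stand at 56% of their change in bond order. The calculation also gives a synchronicity of 0.76 at the transition state. For the charges, N7 carries a charge of -0.28 e on N7 in the reactant as the data set optimised it and then a charge of -0.43 e on N7 at the transition state.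

Energies next, with the convention stated once: what follows is electronic energy with zero-point energy at B97-D3/def2-mSVP in the gas phase wherever nothing else is named, with each barrier counted from the reactant as the data set optimised it. The energies at B97-D3/def2-mSVP are those of the data set of Grambow, Pattanaik and Green; the set checked that the motion of the imaginary mode fits the bonds that change and reports no path followed down from the saddle point; bond orders, charges and any energy named at B3LYP-D3(BJ)/def2-SVP are ours, on the data set's geometries. The calculation gives a barrier of 72.1 kcal/mol in electronic energy with zero-point energy at B97-D3/def2-mSVP in the gas phase (above the reactant as the data set optimised it). Between the two sides it gives a reaction energy of -9.3 kcal/mol in electronic energy with zero-point energy at B97-D3/def2-mSVP in the gas phase (between the two sides as the data set optimised them). The way back has a reverse barrier of 81.4 kcal/mol in electronic energy with zero-point energy at B97-D3/def2-mSVP in the gas phase (above the product as the data set optimised it).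

Verdicts, item by item. On the height: the blind forecast of 55.0 kcal/mol for the barrier in electronic energy with zero-point energy at B97-D3/def2-mSVP in the gas phase (above the reactant as the data set optimised it) came out 17.1 kcal/mol too low. On the new bond: the blind forecast of 2.10 Å for C4-C9 at the transition state came out 0.38 Å too long. On the old bond to nitrogen: the forecast of 1.85 Å for C4-N7 came out 0.12 Å too short, which counts as a hit. On the look of the saddle point: the blind forecast that the transition state would be central holds: this is a central transition state.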